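`O=c1o[cH:8][cH:3][cH:6][cH:9]1.Cc1ccc([CH:7]=[CH2:4])cc1>>Cc1ccc([C@H:7]2[C@@H:9]3C(=O)O[C@@H:8]([CH:3]=[CH:6]3)[CH2:4]2)cc1`

`O=c1o[cH:8][cH:3][cH:6][cH:9]1.c1csc([CH:7]=[CH2:4])n1>>O=C1O[C@@H:8]2[CH:3]=[CH:6][C@H:9]1[C@@H:7](c1nccs1)[CH2:4]2`

Each of the two reactions drawn here, read from left to right, is a Diels-Alder reaction of a 2-pyrone with an alkene.

The single change between the two structures lies on C7 of the alkene: the 4-methylphenyl member has a 4-methylphenyl group on that carbon, and the thiazol-2-yl member has a thiazol-2-yl group there. The 4-methylphenyl group is a six-membered carbon ring with a methyl group on the ring atom opposite its point of attachment. The thiazol-2-yl group is a five-membered ring holding sulfur and nitrogen, attached through the ring carbon that stands between these two atoms.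

The partner of the alkene is the same in both reactions: the pyrone, a six-membered ring of five carbons and one oxygen, with a carbonyl group beside that oxygen. Its diene runs C8, C3, C6, C9; C8 is bonded to the ring oxygen and C9 to the carbonyl carbon. The alkene is C7-C4, with C4 a methylene end.

Two bonds form, C9-C7 and C8-C4, and none breaks as drawn; the varied group stands directly on a carbon that gains a bond. C7-C4, C9-C6 and C3-C8 each drop to a single bond, and C6-C3 rises to a double bond.

Each product is a bridged bicyclic lactone. C8 and C9 are its bridgeheads, linked through the ring oxygen and the carbonyl carbon, through C3 and C6, and through C4 and C7.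

At 1.0 kcal/mol or less a gap counts as too close to call; the numbers compared are electronic energies at B3LYP-D3(BJ)/def2-SVP; the two barriers have the same kind of zero: the separated molecules; one set of geometries, from the gas phase, serves both media.

The 4-methylphenyl member comes to a barrier of 13.3 kcal/mol in the gas phase, the thiazol-2-yl member to one of 11.7 kcal/mol; between the two lies a gap of 1.6 kcal/mol, the thiazol-2-yl member being the lower.

In a conductor-like polarizable continuum model of toluene, the 4-methylphenyl member has a barrier of 13.3 kcal/mol and the thiazol-2-yl member one of 12.0 kcal/mol: the two lie 1.3 kcal/mol apart, and the thiazol-2-yl member has the lower barrier.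

From the gas phase to the conductor-like model of toluene the 4-methylphenyl member's barrier moves by 0.0 kcal/mol and the thiazol-2-yl member's by +0.3 kcal/mol; with its sign, as the thiazol-2-yl member's barrier less the 4-methylphenyl member's, the gap reads -1.6 kcal/mol and then -1.3 kcal/mol: a move of 0.3 kcal/mol.

Taking the counted pairs of the class together, 183 pairs of 132 reactions, a gap moves by 0.3 kcal/mol in the median where a barrier moves by 0.3 kcal/mol (sizes alone), and by 0.6 kcal/mol or less in eight pairs of ten; the order that is called in the gas phase, in 132 pairs, stands in the conductor-like model of toluene in 124, is turned round in none and is too close to call in 8; this pair is among those counted.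

Where a further pair of the class comes in, take the gap in the gas phase as the estimate of the gap in the conductor-like model of toluene, usually to within 0.6 kcal/mol; the barriers themselves move no further in this class: 0.3 kcal/mol in the median against 0.3 kcal/mol; none of these numbers says how accurate the continuum model is.

Here the gap moves by 0.3 kcal/mol, which is within the allowance of 0.6 kcal/mol; the pair's order holds: the thiazol-2-yl member has the lower barrier in the gas phase and in the conductor-like model of toluene.

How often such an estimate holds was counted on some computed cases of the class; for further cases it may hold less often.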